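`C[N+:7](=[CH2:8])[N-:9]C(=O)C(F)(F)F.Fc1ccc([C:4]#[CH:5])cc1>>C[N:7]1[CH2:8][C:4](c2ccc(F)cc2)=[CH:5][N:9]1C(=O)C(F)(F)F`

`C[N+:7](=[CH2:8])[N-:9]C(=O)C(F)(F)F.c1ccc([C:4]#[CH:5])nc1>>C[N:7]1[CH2:8][C:4](c2ccccn2)=[CH:5][N:9]1C(=O)C(F)(F)F`

The two reactions drawn here belong to one class: read from left to right, each is a 1,3-dipolar cycloaddition of an azomethine imine to an alkyne.

The 4-fluorophenyl member and the 2-pyridyl member start from one and the same azomethine imine. Its three-atom unit runs from the methylene carbon C8 through N7 to N9. N7 carries a methyl group and the formal positive charge and is joined to C8 by a double bond, while N9 carries the formal negative charge and a trifluoroacetyl group. The second molecule in each member is a terminal alkyne, with a hydrogen on C5 and an aromatic ring on C4. In both reactions two bonds form: C8-C4 and N9-C5. C8-N7 drops to a single bond and C4-C5 drops to a double bond. No bond breaks outright, and the bond joining N7 to N9 stays in place.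

The one change from one member to the other is the aromatic ring on C4. In the 4-fluorophenyl member it is a benzene ring with fluorine opposite the carbon attached to C4. In the 2-pyridyl member it is a pyridine ring whose nitrogen stands next to the carbon attached to C4. In both, the group sits directly on C4, an atom that gains a bond. Each product is a five-membered ring of N7, C8, C4, C5 and N9, with a double bond between C4 and C5. N7 keeps its methyl group, N9 its trifluoroacetyl group, and the aromatic ring stays on C4.

The energies at both levels rest on the geometries optimised at B3LYP-D3(BJ)/def2-SVP; every barrier below is an electronic energy in the gas phase; a gap is called only where it is larger than 1.0 kcal/mol; a barrier means, for both members, the height above the separated molecules.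

The 4-fluorophenyl member comes to a barrier of 16.6 kcal/mol at B3LYP/def2-SVP, the 2-pyridyl member to one of 11.0 kcal/mol: the 2-pyridyl member has the lower barrier, by 5.6 kcal/mol.

At B3LYP-D3(BJ)/def2-SVP, the 4-fluorophenyl member has a barrier of 7.6 kcal/mol and the 2-pyridyl member one of 2.3 kcal/mol: the 2-pyridyl member has the lower barrier, by 5.3 kcal/mol.

With the change of level the 4-fluorophenyl member's barrier moves by -9.0 kcal/mol and the 2-pyridyl member's by -8.7 kcal/mol; the gap between the two, counted as the 2-pyridyl member's barrier less the 4-fluorophenyl member's, changes from -5.6 kcal/mol to -5.3 kcal/mol, by 0.3 kcal/mol.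

For the 99 pairs counted in this class, which 121 reactions make up, a gap moves by 0.5 kcal/mol in the median where a barrier moves by 8.1 kcal/mol (sizes alone), and by 0.9 kcal/mol or less in eight pairs of ten; counted over the 69 pairs whose gap is called at B3LYP/def2-SVP: the same order at B3LYP-D3(BJ)/def2-SVP in 63, the other order in none, too close to call in 6; this pair is among those counted.

Turning to a further pair of the class, the estimate of the gap at B3LYP-D3(BJ)/def2-SVP is the gap at B3LYP/def2-SVP, to within 0.9 kcal/mol in eight cases of ten; the barriers themselves move at least twice as far: 8.1 kcal/mol in the median against 0.5 kcal/mol; these numbers leave aside how near either level comes to the truth.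

For this pair the gap's move is 0.3 kcal/mol: within the 0.9 kcal/mol that covers eight cases of ten; the pair's order holds: the 2-pyridyl member has the lower barrier at B3LYP/def2-SVP and at B3LYP-D3(BJ)/def2-SVP.

How often such an estimate holds was counted on some computed cases of the class; for further cases it may hold less often.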